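Student: How high is the barrier when `CC1(C)C[C:7](C)(O)[C:3]1(O)[OH:6]` opens to `CC(O)CC(C)(C)C(=O)O`, and what does the transition state look like?

Tutor: Let me start with what a forecaster thought on seeing nothing but the two structures. The forecaster pictured a hydrogen crossing the very ring bond that is coming apart. It reasoned that a hydrogen shift through so tight a ring of reacting atoms would have poor orbital overlap and should therefore cost a great deal of energy. Against that, the forecaster argued that opening the cyclobutane should give some of the cost back. It reasoned also that the second hydroxyl group on C3 would stabilise the developing carbonyl group through its lone pair. The forecaster judged that the hydroxyl and methyl groups on C7 should let that carbon accept a proton-like hydrogen reasonably well. Weighing these points, the forecaster expected a barrier that would still be high but eased by the helping features. For the geometry, it reasoned that the ring bond should be considerably stretched at the top of the path. The forecaster thought that the hydroxyl bond would be elongated yet still unbroken, since carbon was thought to be a poor acceptor of hydrogen. For the position of the transition state, the forecaster expected a point midway between the two ends.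

Now read the drawing for yourself. In `CC1(C)C[C:7](C)(O)[C:3]1(O)[OH:6]` the carbon C3 bears two hydroxyl groups and sits in a four-membered ring next to C7, which bears a methyl group and a hydroxyl group. On the way to `CC(C)(C[CH:7](C)O)[C:3](O)=[O:6]`, C7-C3 breaks, O6-H6 breaks and C7-H6 forms, and C3-O6 rises to a double bond. The reacting atoms C7, C3, O6 and H6 form a ring of four atoms at the transition state, and the path has a single stage.

Take the geometry next, beginning with the ring bond. The optimised structures show a C7-C3 distance of 1.58 Å at the reactant end of the path and a C7-C3 distance of 1.95 Å at the transition state. The forecast of 2.15 Å for C7-C3 is 0.20 Å longer than the calculated value. Turning to the hydroxyl bond, the calculation finds an O6-H6 distance of 0.96 Å at the reactant end of the path and an O6-H6 distance of 1.28 Å at the transition state. About this length, the forecast of 1.30 Å for O6-H6 is 0.02 Å longer than the calculated value and counts as a hit. The new bond to hydrogen stands at a C7-H6 distance of 1.55 Å, against a C7-H6 distance of 1.11 Å at the product end of the path.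

How far has each bond come? A word on terms: by bond order is meant the Wiberg bond order in the IAO basis, by charge the IAO charge, at B3LYP-D3(BJ)/def2-SVP. On that scale, C7-C3 has made 53% of its change in bond order at the transition state, and O6-H6 has made 64% of its change in bond order. For the forming bond, C7-H6 has made 21% of its change in bond order. Over the set, the three forming and breaking bonds have made 46% of their change in bond order on average. As to where that places the saddle point, the blind forecast that the transition state would be central holds: this is a central transition state.

That leaves your question about the height. The convention comes before the number: what follows is electronic energy at ωB97M-V/def2-TZVP on geometries from B3LYP-D3(BJ)/def2-SVP in the gas phase wherever nothing else is named, with each barrier counted from the minimum at the reactant end of the path. The whole step comes with a reaction energy in electronic energy between the minima at the two ends of the path at ωB97M-V/def2-TZVP//B3LYP-D3(BJ)/def2-SVP in the gas phase that comes to -22.6 kcal/mol. The climb to the four-atom ring comes out as a barrier of 65.3 kcal/mol in electronic energy above the minimum at the reactant end of the path at ωB97M-V/def2-TZVP//B3LYP-D3(BJ)/def2-SVP in the gas phase. The blind forecast of 52.0 kcal/mol for the barrier in electronic energy above the minimum at the reactant end of the path at ωB97M-V/def2-TZVP//B3LYP-D3(BJ)/def2-SVP in the gas phase lies 13.3 kcal/mol under the calculated value.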